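`CC(C)/[CH:8]=[S+:5]/[O-:1].C[C:4](c1ccoc1)=[CH2:3]>>CC(C)[C@H:8]1[S:5][O:1][CH2:3][C@@:4]1(C)c1ccoc1`

`CC(C)/[CH:8]=[S+:5]/[O-:1].CC[C:4](C)=[CH2:3]>>CC[C@:4]1(C)[C@H:8](C(C)C)[S:5][O:1][CH2:3]1`

Taken from left to right as drawn, the one reaction is a 1,3-dipolar cycloaddition of a sulfine (a thiocarbonyl oxide) to an alkene and so is the other.

One group separates the two structures: the 3-furyl member carries a 3-furyl group on C4 where the ethyl member carries an ethyl group. On the left-hand side of each reaction stand two molecules. One is the same in both: the sulfine, in which C8 bears an isopropyl group and a hydrogen and is doubly bonded to S5, with S5 positively charged and singly bonded to the negatively charged O1. The other is an alkene with a double bond between C4 and C3; C3 is a methylene end, and C4 bears a methyl group and the changed group. On the right-hand side of each reaction stands one neutral molecule with a five-membered ring, running C8, S5, O1, C3, C4 and back to C8. That ring holds two bonds absent from the left-hand side: C8-C4 and O1-C3. The double bond C8-S5 drops to a single bond, the double bond C4-C3 drops to a single bond, and the formal charges on S5 and O1 are gone. The changed group sits directly on C4 on both sides: on an alkene carbon on the left-hand side, and on a ring carbon bearing the new bond C8-C4 on the right-hand side.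

Right-hand side less left-hand side, taken between the separate, relaxed molecules of the two sides: that is either member's reaction energy; two reaction energies within 1.0 kcal/mol of each other are too close to call; otherwise the more negative one is named as the lower; neither the kind of energy nor the medium changes: each number is an electronic reaction energy in the gas phase; the four numbers rest on the structures optimised at B3LYP-D3(BJ)/def2-SVP. The 3-furyl member has a reaction energy of -26.8 kcal/mol at B3LYP/def2-SVP, the ethyl member one of -28.3 kcal/mol; the ethyl member's reaction energy is the lower of the two, by 1.5 kcal/mol. At B3LYP-D3(BJ)/def2-SVP, -39.5 kcal/mol is computed as the reaction energy of the 3-furyl member, -39.6 kcal/mol as that of the ethyl member: too close to call, the difference being 0.1 kcal/mol. The ethyl member's reaction energy less the 3-furyl member's equals the energy of an exchange on paper, in which the ethyl member's reaction runs forwards and the 3-furyl member's backwards. Putting B3LYP-D3(BJ)/def2-SVP in place of B3LYP/def2-SVP shifts the 3-furyl member's reaction energy by -12.7 kcal/mol and the ethyl member's by -11.3 kcal/mol; the difference between the two changes by 1.4 kcal/mol, from -1.5 kcal/mol to -0.1 kcal/mol. For 480 pairs from 376 reactions of the class, by size, reaction energies shift by 9.4 kcal/mol in the median and differences change by 0.5 kcal/mol; eight in ten differences change by no more than 1.2 kcal/mol; for the 372 pairs that can be ranked at B3LYP/def2-SVP, the ranking at B3LYP-D3(BJ)/def2-SVP is the same in 347, reversed in none and too close to call in 25; this pair was itself counted. For a pair of the class that was not counted, the difference at B3LYP-D3(BJ)/def2-SVP can be put equal to the one at B3LYP/def2-SVP, a rule that is off by 1.2 kcal/mol or less eight times out of ten; in 347 of the 372 ranked pairs the lower member stays the same; one reaction energy alone shifts by 9.4 kcal/mol in the median, at least double the 0.5 kcal/mol of a difference; the counts compare one setting with the other and give no verdict on either level. In this pair the difference changes by 1.4 kcal/mol, outside the rule's 1.2 kcal/mol; the ethyl member lies lower at B3LYP/def2-SVP, while at B3LYP-D3(BJ)/def2-SVP no lower member can be named.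

How often such an estimate holds was counted on some computed cases of the class; for further cases it may hold less often.

A basis as small as def2-SVP describes oxidised sulfur poorly. With the geometries unchanged, a better level, ωB97M-V/def2-TZVP, gives reaction energies of -31.6 kcal/mol for the 3-furyl member and -31.3 kcal/mol for the ethyl member.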